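We begin with the bonds that form and break, at the carbon and iodine of an aryl iodide meeting a copper complex: `O=C(CN1C(=O)CSC1=S)Oc1cc[c:2]([I:1])cc1.[Cu:4]<-1([N:3]2C(=O)CCC2)<-[n]2ccc(C(C)(C)C)cc2-c2[n]1ccc(c2)C(C)(C)C>>[Cu:4]<-1([c:2]2ccc(OC(CN3C(SCC3=O)=S)=O)cc2)([N:3]2CCCC2=O)(<-[n]2c(-c3[n]1ccc(C(C)(C)C)c3)cc(cc2)C(C)(C)C)[I:1]`. In the drawing Cu4-C2 and Cu4-I1 form, and C2-I1 breaks. The step is the cleavage of an aryl-halogen bond at a neutral copper complex, an oxidative addition. Now we look at the organic partner. Iodine I1 sits on C2 of a benzene ring, and the ring carbon para to C2 carries the oxygen of an ester. From that ester a methylene leads to the nitrogen of a rhodanine ring, which holds a ring sulfur and a thione. The source of both energies and geometries is the neural network potential OrbMol v2. Then we turn to the metal. The ligands of Cu4 at the start include di-tert-butylbipyridine and a deprotonated pyrrolidinone. N3 is the ring nitrogen of that lactam, with the carbonyl on its neighbouring carbon, and it is bonded straight to Cu4. The bipyridine holds Cu4 through its ring nitrogens, and each pyridine ring carries a tert-butyl group. The drawing leaves some matters open, and we put them as questions. Do the partners begin apart on the board, or as a single unit? The two drawn molecules form one complex at the start. Does C2-I1 already touch the metal there? The aryl halide is not yet bound to Cu4 at the start, and its approach is part of the climb. Which spin do we assign? The complex was taken as a singlet throughout. Now we follow the atoms through the three points, starting with the bond that breaks. In the starting form C2-I1 is 2.09 Å, at the top of the barrier 2.42 Å, in the final form 3.06 Å. Next come the new bonds to the metal. At the top of the barrier Cu4-C2 is 2.06 Å, in the final form 1.90 Å. Cu4-I1 is 2.53 Å at the top of the barrier and 2.49 Å in the final form. The angle C2-Cu4-I1 is 63° at the top of the barrier and 87° in the final form. The lactam nitrogen stays on the metal all along. At the top of the barrier Cu4-N3 is 1.97 Å, in the final form 1.89 Å. The angle N3-Cu4-C2 is 93° at the top of the barrier and 84° in the final form. With the shapes on the board, we move on to the energies. OrbMol v2 approximates ωB97M-V/def2-TZVPD, and a small network taught at this level on like steps corrected the electronic energies. Zero-point energy is left out of the electronic energies. Gas-phase electronic energy is meant, measured from the starting form, where nothing else is named. We read a saddle point 31.5 kcal/mol above the start in electronic energy, and beside it we write a free energy barrier of 29.2 kcal/mol at 298 K and one atmosphere (low modes after Grimme). Just one starting conformer and arrangement of the partners was followed. Then we walk on to the far end of the step. The step ends 26.1 kcal/mol above its start in electronic energy. In free energy at 298 K the end lies at 22.6 kcal/mol against the start. The thermal terms come from the potential without the correction. As our last entry on the board we write down 5.4 kcal/mol in electronic energy for the reverse step. One nitrogen of the chelating ligand is held only loosely by copper once this step has ended.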